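Bonds to make, bonds to break: you read them off the labelled reaction, `C[C:2](/[CH:8]=[N:9]/c1ccc(OC(F)(F)F)cc1)=[N+:4]=[N-:7]>>C[c:2]1[cH:8][n:9](-c2ccc(OC(F)(F)F)cc2)[n:7][n:4]1`. As drawn, from left to right, this step is a ring closure of an alpha-diazoimine to a 1,2,3-triazole. What do you have on the left? An open chain with two functions side by side: a diazo group on C2, in which N4 carries the formal plus charge and the terminal N7 the formal minus charge, and an imine, in which C8 is double-bonded to N9. C8 is attached directly to C2. What do you have on the right? A triazole: a five-membered ring of two carbons and three adjacent nitrogens, drawn with no formal charges. Which atoms have to meet? Trace the chain from N7 through N4, C2 and C8 and you arrive at N9, so the two ends of that chain are the atoms to join. N9-N7 forms, and this new bond closes the ring. How many bonds break? None, as drawn. Now write the ring with alternating single and double bonds, and you can assign the rest. N9-C8 drops to a single bond. C8-C2 rises to a double bond. C2-N4 drops to a single bond. What sits at the reacting atoms? N9 carries a phenyl ring, and that ring has a trifluoromethoxy group para to the nitrogen. C8 carries one hydrogen. C2 carries a methyl group. N7 carries no substituent on either side. The two reaction energies told here are taken between the minima at the two ends of the path, as the product side's energy less the reactant side's; the class is one in which one molecule becomes another; energies, geometries and harmonic frequencies alike come from B3LYP-D3(BJ)/def2-SVP, gas phase. For this step the calculation gives a reaction energy of -20.3 kcal/mol in electronic energy and of -18.3 kcal/mol with zero-point energy: its correction is +2.0 kcal/mol. Zero-point energy is what vibrations hold even at absolute zero; no molecule is gained or lost here, so the correction reflects stiffer or softer vibrations, not more or fewer of them. Across all classes, over 550 computed steps in which one molecule becomes another (none larger than 23 non-hydrogen atoms), the median of the corrections is +0.3 kcal/mol and four in five fall between -1.0 kcal/mol and +2.1 kcal/mol; a step of an unknown class can go by its electronic reaction energy alone, give or take 1.8 kcal/mol. The 38 steps counted for this class have their median correction at +2.0 kcal/mol, and four in five of the corrections lie between +2.0 kcal/mol and +2.2 kcal/mol; this step's own correction lies at the lower end of that range. With the class known, add 2.0 kcal/mol to a further step's electronic reaction energy to get the one with zero-point energy, with a margin of 0.2 kcal/mol (how far that range reaches from its median); what the margin covers is the correction's spread, not the error of a reaction energy. Here the rule by the count of molecules leaves -20.3 kcal/mol as it stands, and the calculation gives -18.3 kcal/mol: a gap of 2.0 kcal/mol, outside that rule's margin of 1.8 kcal/mol. With the class's median, -20.3 kcal/mol plus 2.0 kcal/mol, the estimate for this step, -18.3 kcal/mol, meets the computed value to the tenth; of the two the class's rule lands nearer.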